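`CC(=O)[N-:8]/[N+:3](C)=[N:7]/C1CC1.Br[C:6]#[CH:4]>>CC(=O)[N:8]1[N:3](C)[N:7](C2CC2)[C:6](Br)=[CH:4]1`

`CC(=O)[N-:8]/[N+:3](C)=[N:7]/C1CC1.Cl[C:6]#[CH:4]>>CC(=O)[N:8]1[N:3](C)[N:7](C2CC2)[C:6](Cl)=[CH:4]1`

The two reactions shown share their class: either one, taken from left to right as drawn, is a 1,3-dipolar cycloaddition of an azimine to an alkyne.

The single change between the two structures is the halogen on C6: the bromo member carries bromine there, the chloro member chlorine. On the left-hand side of each reaction stand two separate molecules. One is the azimine, an open chain of the nitrogen atoms N8, N3 and N7, with an acetyl group on N8, a methyl group on N3 and a cyclopropyl group on N7. N8 carries a formal negative charge, N3 a formal positive charge, and N3 is doubly bonded to N7. The other is the alkyne, in which C6, bearing the halogen, is triply bonded to C4, bearing hydrogen. On the right-hand side of each reaction stands one molecule with a five-membered ring of three nitrogen atoms and two carbon atoms. The new bonds of that ring are N7-C6 and N8-C4. N7-N3 drops to a single bond, and C6-C4 drops to a double bond. No bond of the left-hand side is gone, and the formal charges on N8 and N3 have disappeared. The changed group stands directly on an atom whose bonds change: on the alkyne carbon C6 on the left-hand side, and on the ring carbon C6, bonded to N7 and C4, on the right-hand side.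

Neither the kind of energy nor the medium changes: each number is an electronic reaction energy in the gas phase; which member has the lower, that is the more negative, reaction energy is said only for differences above 1.0 kcal/mol; at neither level is a structure relaxed again: reactants and products stand as optimised at B3LYP-D3(BJ)/def2-SVP; either member's reaction energy is a difference between the separate, relaxed molecules of the two sides: right-hand side less left-hand side.

The bromo member's reaction energy at B3LYP-D3(BJ)/def2-SVP amounts to -68.1 kcal/mol, the chloro member's to -70.2 kcal/mol, so that the chloro member lies 2.1 kcal/mol lower.

The bromo member has a reaction energy of -67.1 kcal/mol at ωB97M-V/def2-TZVP, the chloro member one of -69.4 kcal/mol: a difference of 2.3 kcal/mol, and the chloro member lies lower.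

The difference, the chloro member's reaction energy less the bromo member's, is itself a reaction energy: that of a formal exchange, the chloro member's reaction run forwards and the bromo member's run backwards.

From B3LYP-D3(BJ)/def2-SVP to ωB97M-V/def2-TZVP, +1.0 kcal/mol is the shift of the bromo member's reaction energy and +0.8 kcal/mol that of the chloro member's; with its sign, the difference is -2.1 kcal/mol before and -2.3 kcal/mol after the change, 0.2 kcal/mol apart.

Within the class (570 counted pairs from 377 reactions), this change of level shifts a reaction energy by 1.6 kcal/mol and the difference within a pair by 1.1 kcal/mol, median sizes; in eight pairs out of ten the difference changes by at most 2.0 kcal/mol; 447 pairs can be ranked at B3LYP-D3(BJ)/def2-SVP, and at ωB97M-V/def2-TZVP the ranking is unchanged in 417, reversed in 1 and lost, as too close, in 29; this pair was itself counted.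

If the pair is a new one of this class, take the difference as it stands at B3LYP-D3(BJ)/def2-SVP and use that value at ωB97M-V/def2-TZVP: eight pairs out of ten stay within 2.0 kcal/mol; of the 447 ranked pairs the ranking survives in 417; single reaction energies are shifted more, but less than twice as much: 1.6 kcal/mol against 1.1 kcal/mol in the median; agreement between the two settings is counted; the accuracy of either level is a separate matter.

Held against that rule, this pair's difference changes by 0.2 kcal/mol, within the rule's 2.0 kcal/mol; at B3LYP-D3(BJ)/def2-SVP as at ωB97M-V/def2-TZVP, the lower reaction energy belongs to the chloro member.

How often such an estimate holds was counted on some computed cases of the class; for further cases it may hold less often.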